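`Fc1ccc2c(c1)[C:6](=[O:4])CCS2.[RuH2:5]<-1<-2(<-[C-]#[O+])<-[P](CC[NH:3]1CC[P]2(c1ccccc1)c1ccccc1)(c1ccccc1)c1ccccc1`

Everything on Ru5 apart from H5 stays in place on both sides of this step, as does the fluorinated ring system of the ketone. You are looking at a fluorinated thiochromanone and a ruthenium dihydride pincer complex: `Fc1ccc2c(c1)[C:6](=[O:4])CCS2.[RuH2:5]<-1<-2(<-[C-]#[O+])<-[P](CC[NH:3]1CC[P]2(c1ccccc1)c1ccccc1)(c1ccccc1)c1ccccc1>>Fc1ccc2c(c1)[C@H:6]([O-:4])CCS2.[RuH+:5]<-1<-2(<-[C-]#[O+])<-[P](c3ccccc3)(c3ccccc3)CC[NH:3]1CC[P]2(c1ccccc1)c1ccccc1`. The energies and geometries come from OrbMol v2 (a neural network potential). In the drawing an arrow marks a bond for which the ligand gives both electrons. The ligands of Ru5 at the start include carbon monoxide and an amine pincer with two diphenylphosphino arms. Ru5 also carries the other hydride besides H5. At the start the two molecules form a single complex. What changes? As the drawing has it, C6-H5 forms while Ru5-H5 breaks. The change drawn is a hydride transfer from ruthenium to a carbonyl carbon, which gives an ion pair. H3 sits on N3 of the pincer, and O4 is the carbonyl oxygen on C6.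

The forecaster was given the drawing, the kind of step, the method and a note on the starting form, but no number. The forecaster judged that the hydrides, set across the metal from each other, pushed against each other, and it reasoned that H5 was loosely held and ready to reach C6 despite the charge separation. It took the ketone for a moderately good acceptor, activated by the fluorinated ring yet held back by a little donation from the ring sulfur. It expected H3 to steady the developing alkoxide at the saddle point through a hydrogen bond and to keep the ion pair together afterwards. It weighed the cost of separating charge in the gas phase against a tightly bound pair, and it reasoned that the open site on the cation and the remaining hydride both helped. It concluded that the barrier was moderate and the step mildly uphill, with the carbon-hydrogen bond gain largely offsetting the charge separation. It placed the saddle point somewhat late in energy, with the weak metal-hydride bond letting H5 move readily.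

Now turn to the energies. OrbMol v2 imitates ωB97M-V/def2-TZVPD; a small network taught at that level on similar steps corrected its electronic energies. Zero-point energy is missing from the electronic energies, and a hydrogen moves in this step. The scale is gas-phase electronic energy, from the first minimum. The path runs through a saddle point 8.5 kcal/mol above the start. The start is one located arrangement of the partners, in one conformer, which need not be the lowest. How did the forecast fare? The guess of 11.0 kcal/mol for the barrier ended up 2.5 kcal/mol too high. The step ends 5.6 kcal/mol above its start, and the guess for end minus start, 4.0 kcal/mol, lay 1.6 kcal/mol too low. From the final form you face a barrier that comes to 2.9 kcal/mol for the way back. In one direction, forward or back, the barrier is near the method's error.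

What does the saddle point look like? C6-H5 is 1.58 Å at the top of the barrier, and for C6-H5 in the transition state the guess, 1.58 Å, equals what was computed. Ru5-H5 is 1.77 Å at the top of the barrier, and for Ru5-H5 in the transition structure the forecast was 1.83 Å, 0.06 Å too long. O4···H3 stands at 1.82 Å at the top of the barrier, and N3-H3 is 1.03 Å at the top of the barrier. O4-C6 stands at 1.26 Å at the top of the barrier, and at the top of the barrier Ru5-N3 stands at 2.18 Å. The angle Ru5-H5-C6 is 145° at the top of the barrier, and the angle N3-H3-O4 measures 152° at the top of the barrier.

What becomes of the partners? At the end H3 is still on N3 and holds O4, and the two ions lie together as a pair, and at the end H5 still bridges to Ru5, a contact that is not drawn. No bond lengths are given for the start and the end, as too few were checked. Just this one step of the cycle was calculated.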